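Let us begin with what the forecaster could see, and what it could not. The forecaster saw the structures, the bonds that change, the level and the medium. It saw no number from the calculation. You start from the same place, so here is the reaction: `C1CC1[NH2+:9][BH3-:1].O=[C:4]=[O:8]>>C1CC1[NH:9][BH2:1].O=[CH:4][OH:8]`.

The step drawn here, read from left to right, is a transfer of two hydrogens from an amine borane to carbon dioxide.

Partner A is `[BH3-:1][NH2+:9]C1CC1`, which bears B1, H1, H9 and N9, and partner B is `O=[C:4]=[O:8]`, which bears C4 and O8.

Read the drawing with me. On the left, N9 carries the cyclopropyl ring, H9 and B1, and B1 carries H1. N9 is drawn with a positive formal charge and B1 with a negative one. On the right, the former H1 stands on C4, the former H9 stands on O8, and neither N9 nor B1 is drawn with a formal charge. B1-H1 breaks and H9-N9 breaks. H1-C4 forms and H9-O8 forms.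

What did the forecaster make of this? It reasoned that H1 would travel from boron to carbon as a hydridic hydrogen. It expected H9 to move to O8 as a protic hydrogen. The forecaster thought the carbon a weak electrophile, so it expected the B1-H1 bond to stretch substantially before the new bond to carbon developed. It expected H1-C4 to remain somewhat longer than a formed bond. The forecaster reasoned that O8 would become a good acceptor only once negative charge gathered on it. It expected H9-O8 to be longer than a normal hydroxyl bond and shorter than the H1-C4 contact. How high would the barrier be? The forecaster reasoned that no polar medium would be there to stabilise charge separation in the ring, and it guessed a barrier height on that ground. It expected the transition state to sit near the middle of the path.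

Now we leave the structures and turn to the energy of the climb. Unless something else is named, an energy here is an electronic energy at B3LYP-D3(BJ)/def2-TZVP on geometries from B3LYP-D3(BJ)/def2-SVP in the gas phase, and a barrier is counted from the complex of the two partners. With the saddle point and the minima on both sides kept as optimised at B3LYP-D3(BJ)/def2-SVP, the barrier in electronic energy above the complex of the two partners in the gas phase comes to 21.1 kcal/mol at B3LYP-D3(BJ)/def2-SVP, 19.2 kcal/mol at PBE0-D3(BJ)/def2-SVP, 26.7 kcal/mol at ωB97M-V/def2-TZVP, 26.2 kcal/mol at ωB97X-D/def2-TZVP and 23.3 kcal/mol at B3LYP-D3(BJ)/def2-TZVP. The blind forecast of 23.0 kcal/mol for the barrier in electronic energy above the complex of the two partners at B3LYP-D3(BJ)/def2-TZVP//B3LYP-D3(BJ)/def2-SVP in the gas phase came out 0.3 kcal/mol too low, which counts as a hit. The step as a whole comes with a 3.4 kcal/mol reaction energy in electronic energy between the minima at the two ends of the path at B3LYP-D3(BJ)/def2-TZVP//B3LYP-D3(BJ)/def2-SVP in the gas phase.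

What about the frontier orbitals of the two partners? Here you meet the HOMO of partner A at -7.3 eV at B3LYP-D3(BJ)/def2-SVP and the LUMO of partner B at 0.8 eV at B3LYP-D3(BJ)/def2-SVP. The gap from the HOMO of partner B to the LUMO of partner A at B3LYP-D3(BJ)/def2-SVP, 10.8 eV, is larger than the gap from the HOMO of partner A to the LUMO of partner B at B3LYP-D3(BJ)/def2-SVP, 8.1 eV.

Now for the geometry, bond by bond. Take the bond to carbon. In the optimised structures you find H1-C4 at 1.12 Å at the product end of the path and H1-C4 at 1.24 Å at the transition state. The forecast of 1.45 Å for H1-C4 came out 0.21 Å too long.

And the new bond to oxygen? The calculation places H9-O8 at 0.98 Å at the product end of the path beside H9-O8 at 1.25 Å at the transition state. The forecast of 1.38 Å for H9-O8 came out 0.13 Å too long.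

What of the two bonds that break? Compare B1-H1 at 1.22 Å at the reactant end of the path with B1-H1 at 1.52 Å at the transition state. On the nitrogen side, set H9-N9 at 1.02 Å at the reactant end of the path beside H9-N9 at 1.24 Å at the transition state.

Lengths alone leave one question open, so you need a second measure. The bond orders are of Wiberg's kind, in the IAO basis and the charges are IAO charges, at B3LYP-D3(BJ)/def2-SVP. How far has each bond come? H1-C4 has made 66% of its change in bond order at the transition state, and B1-H1 has made 66% of its change in bond order. At the transition state, B1-H1 and H1-C4 are about equally far along. On the other hydrogen, H9-O8 has made 48% of its change in bond order at the transition state, and H9-N9 has made 48% of its change in bond order. At the transition state, H9-O8 and H9-N9 are about equally far along. B1-H1 is further along than H9-N9 at the transition state.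

Two other bonds deserve a look, C4-O8 and B1-N9. Here you find a C4-O8 bond order of 1.38 at the transition state and a B1-N9 bond order of 0.96.

Where does the charge sit on the atoms around H1? Compare B1 with a charge of -0.36 e at the reactant end of the path with B1 with a charge of -0.08 e at the transition state. For the carbon, set C4 with a charge of 0.70 e at the reactant end of the path beside C4 with a charge of 0.50 e at the transition state.

Now put the four bonds side by side and ask where the transition state lies on the path. The four forming and breaking bonds have made 57% of their change in bond order on average. The path has a single stage. The blind forecast that the transition state would be central holds: the transition state is central.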